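`O=[C:2]1[CH:8]=[C:4](C(F)(F)F)[C@@H:6]1c1cccnc1`

Study notes, one ring opening, written so I can rebuild it later from the drawing alone.

Start with the groups. C2 carries the carbonyl oxygen, C4 carries the trifluoromethyl group, C6 carries a hydrogen and a pyridyl group, and C8 carries a single hydrogen. These four carbons make up a four-membered ring, a cyclobutenone, with its carbon-carbon double bond between C8 and C4. C6 is the one stereocentre, and it has both the carbonyl carbon C2 and the trifluoromethyl-bearing carbon C4 as ring neighbours. C8 is the other carbon that links C2 and C4.

The reaction as drawn is `O=[C:2]1[CH:8]=[C:4](C(F)(F)F)[C@@H:6]1c1cccnc1>>O=[C:2]=[CH:8]/[C:4](C(F)(F)F)=[CH:6]\c1cccnc1`.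

One molecule goes in and one comes out, and the right-hand side has no ring among those four carbons. C2-C6 breaks, and no new bond forms anywhere. C2-C8 rises to a double bond, so C2 ends up as the middle carbon of a ketene, doubly bonded to oxygen on one side and to C8 on the other. C4-C6 rises to a double bond as well. C8-C4 drops to a single bond, so the alkene has shifted along the carbon chain. The product is an open chain, a vinylketene, running from the ketene oxygen through C2, C8 and C4 to C6. C6 keeps its hydrogen and its pyridyl group, has lost C2, and is no longer a stereocentre.

How high is the saddle point that links these two structures?

No structure was relaxed in a solvent: each number there rests on single points at the gas-phase geometries and is set against the gas phase; energies are electronic, at B3LYP-D3(BJ)/def2-SVP, the barrier counted from the minimum at the reactant end of the path; 0.5 kcal/mol or less counts as about the same.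

For this ring opening the calculation finds a barrier of 24.8 kcal/mol in the gas phase.

The conductor-like model raises the barrier by 1.3 kcal/mol in acetonitrile and raises it by 0.7 kcal/mol in toluene.

SMD raises the barrier by 1.9 kcal/mol in acetonitrile and raises it by 1.2 kcal/mol in toluene.

Between the conductor-like model and SMD the barrier differs most for acetonitrile: by 0.6 kcal/mol, SMD's being the higher.

By charge is meant the IAO charge.

The labelled atoms are the carbons of the drawn ring, C2, C8, C4 and C6: C2-C6 breaks, C2-C8 rises to a double bond, C4-C6 rises to a double bond, and C8-C4 drops to a single bond.

At the transition state the labelled atoms bear 0.18 e more charge, signs aside, than at the reactant end of the path.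

Take 100 steps computed alike whose labelled atoms bear over 0.10 e more charge, signs aside, at the transition state: acetonitrile in the conductor-like model lowers the barrier in 64 of them, leaves it about the same in 20 and raises it in 16; this step is among the 16 with the higher barrier; in SMD acetonitrile raises this step's barrier.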